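`O=S(=O)(c1ccccc1)[C:2]([CH:7]=[CH2:4])=[CH2:1].FC(F)[CH:8]=[O:5]`

The ring to keep in view has six atoms at the saddle point, namely C1, C2, C7, C4, O5 and C8, and they belong to this step: `O=S(=O)(c1ccccc1)[C:2]([CH:7]=[CH2:4])=[CH2:1].FC(F)[CH:8]=[O:5]>>O=S(=O)(c1ccccc1)[C:2]1=[CH:7][CH2:4][O:5][C@H:8](C(F)F)[CH2:1]1`. The step drawn here, read from left to right, is a hetero-Diels-Alder reaction of a diene with a heterodienophile.

Reading the drawing: the sulfonyl group carrying the phenyl ring stands on C2, and the difluoromethyl group stands on C8. C1-C8 forms and C4-O5 forms, so two new bonds close the ring of the product. C8-O5 drops to a single bond, as do C1-C2 and C7-C4, and C2-C7 rises to a double bond. The saddle point here is exo, with the difluoromethyl group as the reference group. The saddle point and the minima on both sides were optimised at B3LYP-D3(BJ)/def2-SVP, and every other level in these notes is a single point on those geometries.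

What happens to the barrier of this one saddle point when it is taken to another level? Which way does each shift go, and by how much? How high is the barrier at each level, and what does the reaction energy come to? One line for later: the setting, unless another is named: electronic energy, B3LYP-D3(BJ)/def2-SVP, the gas phase, with a barrier measured from the separated molecules.

Shifts come before barriers in these notes. Keeping the basis set in the name, the calculation starts with this: from B3LYP-D3(BJ)/def2-SVP to B3LYP/def2-SVP//B3LYP-D3(BJ)/def2-SVP the barrier, counted from the separated molecules, rises by 9.2 kcal/mol; both barriers are in electronic energy in the gas phase. A new basis set is the next stop for this saddle point: from B3LYP-D3(BJ)/def2-SVP to B3LYP-D3(BJ)/def2-TZVP//B3LYP-D3(BJ)/def2-SVP the barrier, counted from the separated molecules, rises by 4.9 kcal/mol; both barriers are in electronic energy in the gas phase. Then a different name, on the same geometries: from B3LYP-D3(BJ)/def2-SVP to M06-2X/6-31G(d)//B3LYP-D3(BJ)/def2-SVP the barrier, counted from the separated molecules, rises by 1.7 kcal/mol; both barriers are in electronic energy in the gas phase. Back on the starting basis set, with another name in front, the step looks like this: from B3LYP-D3(BJ)/def2-SVP to PBE0-D3(BJ)/def2-SVP//B3LYP-D3(BJ)/def2-SVP the barrier, counted from the separated molecules, falls by 1.7 kcal/mol; both barriers are in electronic energy in the gas phase. The last single point for this step changes both parts of the name: from B3LYP-D3(BJ)/def2-SVP to ωB97X-D/6-311+G(d,p)//B3LYP-D3(BJ)/def2-SVP the barrier, counted from the separated molecules, rises by 6.2 kcal/mol; both barriers are in electronic energy in the gas phase.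

Now the barriers themselves, in the same order, with the geometry's own level in front. The barrier in electronic energy above the separated molecules in the gas phase, always with the saddle point and the minima on both sides as optimised at B3LYP-D3(BJ)/def2-SVP, comes to 10.7 kcal/mol at B3LYP-D3(BJ)/def2-SVP, 19.9 kcal/mol at B3LYP/def2-SVP, 15.6 kcal/mol at B3LYP-D3(BJ)/def2-TZVP, 12.4 kcal/mol at M06-2X/6-31G(d), 9.0 kcal/mol at PBE0-D3(BJ)/def2-SVP and 16.9 kcal/mol at ωB97X-D/6-311+G(d,p).

The remaining question is the step as a whole, taken from the two separate reactants to the relaxed product, one level at a time and in the same order again. For the geometry's own level, the calculation gives a -38.3 kcal/mol reaction energy in electronic energy between the separate, relaxed molecules of the two sides at B3LYP-D3(BJ)/def2-SVP in the gas phase. Next comes a -33.4 kcal/mol reaction energy in electronic energy between the separate, relaxed molecules of the two sides at B3LYP/def2-SVP//B3LYP-D3(BJ)/def2-SVP in the gas phase. The third entry for this step is a -31.0 kcal/mol reaction energy in electronic energy between the separate, relaxed molecules of the two sides at B3LYP-D3(BJ)/def2-TZVP//B3LYP-D3(BJ)/def2-SVP in the gas phase. Then there is a -45.0 kcal/mol reaction energy in electronic energy between the separate, relaxed molecules of the two sides at M06-2X/6-31G(d)//B3LYP-D3(BJ)/def2-SVP in the gas phase. After that stands a -47.6 kcal/mol reaction energy in electronic energy between the separate, relaxed molecules of the two sides at PBE0-D3(BJ)/def2-SVP//B3LYP-D3(BJ)/def2-SVP in the gas phase. These notes close with a -38.3 kcal/mol reaction energy in electronic energy between the separate, relaxed molecules of the two sides at ωB97X-D/6-311+G(d,p)//B3LYP-D3(BJ)/def2-SVP in the gas phase.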